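The first thing a forecaster would see in `C1(CCCC1)(C[N:5](CCC[CH2:8][Br:2])C[C@@H](COc1ccccc1)O)c1sccc1>>C1C[N+:5]([CH2:8]C1)(CC1(c2cccs2)CCCC1)C[C@H](O)COc1ccccc1.[Br-:2]` is a neutral molecule that becomes an ion pair. In kind, the step is a ring closure in which an amine drives out bromide from its own chain. The drawn reactant has a nitrogen with three carbon arms, one of them a four-carbon chain with bromine on its terminal carbon. The drawn product holds a five-membered ring with a formal positive charge on nitrogen, and bromide stands apart as an anion. Two bonds change: N5-C8 forms and C8-Br2 breaks.

The forecaster reasoned that this charge separation would be costly in the gas phase. The tethered nitrogen should reach C8 with no intermolecular penalty. Bromide should help as a good, polarisable leaving group. The forecaster argued that the electron-rich nitrogen and its large, polarisable substituents would also help. A five-membered closure should miss a linear arrangement of nitrogen, carbon and bromine. The arm bearing the cyclopentane and thiophene rings should also get in the way at nitrogen. The forecaster judged that the secondary hydroxyl group could make a weak contact to the departing bromide and lower the barrier somewhat. The forecaster concluded that these points balance into one figure for the barrier.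

The forecaster expected a late transition state, given the uphill charge separation in the gas phase. C8-Br2 should be strongly stretched, with bromide carrying much of the negative charge. N5-C8 should be fairly short, though the constrained ring and the arm at nitrogen might keep it slightly longer than in an open system.

Energies and structures rest on OrbMol v2 (a neural network potential). The scale is gas-phase electronic energy, from the path's first minimum. The computation gives a 28.0 kcal/mol barrier; the blind forecast of 22.0 kcal/mol for the barrier ended up 6.0 kcal/mol too low. Next comes a 4.2 kcal/mol reaction energy, between the minima at either end, with the products still together as an ion pair. The barrier is that of one initial conformer.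

Now the two changing bonds. Bond orders are of Wiberg's kind, computed with GFN2-xTB. The saddle point carries a C8-Br2 bond order of 0.50 at the saddle and an N5-C8 bond order of 0.37. For the carbon-bromine bond, the reactant has a C8-Br2 separation of 1.96 Å at the path's reactant end. The optimised transition state shows C8-Br2 at 2.58 Å at the transition state; the forecast of 2.60 Å for C8-Br2 was 0.02 Å too long. For the nitrogen-carbon bond, the product has N5-C8 measuring 1.53 Å at the product end. The transition state has an N5-C8 length of 2.01 Å in the transition state; the forecast of 2.08 Å for N5-C8 came out 0.07 Å too long. The potential mimics ωB97M-V in def2-TZVPD. The reaction energy is uphill only because nothing solvates the ions in the gas phase: in a polar solvent such a ring closure runs downhill, to the ammonium salt.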